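Both reactions start from the same azide, `CS(=O)(=O)[N:5]=[N+:9]=[N-:7]`, whose nitrogen N5 carries the sulfonyl group. The two alkynes are `[CH:2]#[C:1]CO` and `[CH:2]#[C:1]B(OC)OC`. Each has a terminal carbon C2 bearing hydrogen and an inner carbon C1 bearing the group that varies. With the hydroxymethyl group on C1 the reaction is drawn as `CS(=O)(=O)[N:5]=[N+:9]=[N-:7].OC[C:1]#[CH:2]>>CS(=O)(=O)[n:5]1[n:9][n:7][cH:2][c:1]1CO`, and with the dimethoxyboryl group as `CS(=O)(=O)[N:5]=[N+:9]=[N-:7].COB(OC)[C:1]#[CH:2]>>COB(OC)[c:1]1[n:5](S(C)(=O)=O)[n:9][n:7][cH:2]1`. In both, two bonds form, N5-C1 and N7-C2, and a five-membered ring results with the sulfonyl group on N5 and the varied group on the neighbouring ring atom C1. The change sits on C1, an atom that gains a bond.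

What might the structures alone lead one to think? The forecaster reasoned that the sulfonyl group would make the azide electron-poor. It reasoned that negative charge should gather at C1 as N7 engaged C2. The forecaster thought that a hydroxymethyl group would behave close to a plain alkyl substituent and would not stabilise that charge. The forecaster expected the empty orbital on boron to delocalise that charge directly. It also reasoned that electropositive boron would leave the alkyne a competent partner for the azide. The forecaster concluded that the dimethoxyboryl member should have the distinctly lower barrier, and it guessed a size for the gap.

Unless the sentence names something else, read every energy as electronic energy at ωB97M-V/def2-TZVP on geometries from B3LYP-D3(BJ)/def2-SVP in the gas phase and every barrier as measured from the separated molecules. The blind forecast that the dimethoxyboryl member would have the lower barrier does not hold: the barrier in electronic energy above the separated molecules at ωB97M-V/def2-TZVP//B3LYP-D3(BJ)/def2-SVP in the gas phase for the dimethoxyboryl member, 15.6 kcal/mol, is higher than that for the hydroxymethyl member, 14.3 kcal/mol. On the size of the gap, the blind forecast of 3.0 kcal/mol for the gap by which the dimethoxyboryl member would lie below the other, both barriers taken in electronic energy above the separated molecules at ωB97M-V/def2-TZVP//B3LYP-D3(BJ)/def2-SVP in the gas phase, came out 4.3 kcal/mol too large.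

What does the change on C1 do to the barrier, counted from one member to the other? In the calculation, the barrier in electronic energy above the separated molecules at ωB97M-V/def2-TZVP//B3LYP-D3(BJ)/def2-SVP in the gas phase of the hydroxymethyl member lies 1.3 kcal/mol below that of the dimethoxyboryl member.

Now each transition state, where the reacting atoms form a ring of five atoms. The bond closing on the carbon that carries the varied group is N5-C1, and the other new bond is N7-C2. How far has each come in the two members? The bond orders are of Wiberg's kind, in the IAO basis, at B3LYP-D3(BJ)/def2-SVP. The two members are about the same in the mean share of their change in bond order that the two forming bonds have made, the share of its change in bond order that N5-C1 has made and the share of its change in bond order that N7-C2 has made, all at the transition state. The transition state is early in both members.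

How evenly do the two new bonds change in each member? The synchronicity at the transition state of the hydroxymethyl member, 0.84, is larger than that at the transition state of the dimethoxyboryl member, 0.77.

Where does each step end? The reaction energy in electronic energy between the separate, relaxed molecules of the two sides at ωB97M-V/def2-TZVP//B3LYP-D3(BJ)/def2-SVP in the gas phase for the hydroxymethyl member, -68.5 kcal/mol, is lower than that for the dimethoxyboryl member, -63.7 kcal/mol.

Beside the gap in barriers stands a second pair of barriers, where the barrier in electronic energy above the separated molecules at B3LYP-D3(BJ)/def2-SVP in the gas phase for the hydroxymethyl member, 4.9 kcal/mol, is lower than that for the dimethoxyboryl member, 6.7 kcal/mol.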